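From `C/[N:1]=[C:9](C)/[CH:6]=[CH:3]\N>>C[N:1]1[C@H:3](N)[CH:6]=[C:9]1C`, the one bond to make is C3-N1, and no bond has to be broken outright: C6-C3 and C9-N1 each drop to a single bond, and C9-C6 rises to a double bond. The steps of its class are taken from two public data sets and computed anew: those in which the same pattern of bonds between the same elements forms, breaks and changes in order.

The starting material is an open-chain molecule with five carbons, two nitrogens and ten hydrogens, and it carries no formal charge. Its reacting stretch runs N1, C9, C6, C3. That stretch holds a carbon-nitrogen double bond and a carbon-carbon double bond, linked through the single bond C9-C6. N1 carries a methyl group and C9 carries a second methyl group. C6 carries one hydrogen. C3 carries one hydrogen and an amino group. The amino nitrogen and both methyl groups stay out of the list of changing bonds; each keeps the atom it starts on.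

N1 and C3 are the two ends of the reacting stretch, so the new bond C3-N1 joins that stretch end to end. Nothing comes in from outside and nothing leaves: one molecule rearranges, and starting material and product are isomers.

The product, `C[C:9]1=[CH:6][C@@H:3](N)[N:1]1C`, is a neutral four-membered ring of N1, C3, C6 and C9. N1 now bears three single bonds, to its methyl group and to the two ring carbons. C3 now bears four different groups and is a stereocentre, drawn here as one hand.

Geometries from B3LYP-D3(BJ)/def2-SVP; on them electronic energies in the gas phase, barriers from the minimum at the reactant end of the path.

The barrier of this step: 53.3 kcal/mol at M06-2X/def2-TZVP; 51.4 kcal/mol at ωB97M-V/def2-TZVP; the move, -1.9 kcal/mol.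

Its class, 261 steps computed alike, has a median of -1.6 kcal/mol for that change, with eight of ten from -2.2 kcal/mol to -1.2 kcal/mol: this step lies inside that span.

For a next step of this class computed alike: add the class's median to the barrier at M06-2X/def2-TZVP and allow for 0.6 kcal/mol: in eight of ten or more of these steps the sum lay that near the barrier at ωB97M-V/def2-TZVP.

This step's own sum, 51.7 kcal/mol, misses its barrier at ωB97M-V/def2-TZVP by 0.3 kcal/mol: within the allowance; taken as it is, the barrier at M06-2X/def2-TZVP misses that at ωB97M-V/def2-TZVP by 1.9 kcal/mol; this step is itself among the 261 steps counted.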